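Exam question: when the ketenes `[O:5]=[C:6]=CCl` and `CO[C:8](C)=[C:9]=O` join, which bonds change, where does the transition state lie, how high is it, and in what sequence do the bonds change?

In `[O:5]=[C:6]=CCl`, a chlorine and a hydrogen sit on the terminal carbon. That carbon is double-bonded to C6, and C6 is double-bonded to O5. In `CO[C:8](C)=[C:9]=O`, C8 bears a methoxy group and a methyl group and is double-bonded to C9, which is double-bonded to its own oxygen. As drawn, from left to right, this step is a [2+2] cycloaddition of two ketenes to a 4-alkylidene beta-lactone (the diketene type). For every bond below, the bond orders are of Wiberg's kind, in the IAO basis.

The product as drawn holds a four-membered ring. The members of that ring are C8, C6, O5 and C9. C8-C6 and C9-O5 are the two new bonds. C8-C9 drops to a single bond, and C6-O5 drops to a single bond. The chlorine-bearing carbon stays double-bonded to C6 and now stands outside the ring. C9 keeps its carbonyl oxygen, and C8 keeps both its methoxy group and its methyl group.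

From these structures alone, one would expect the two partners to play opposite roles. The forecaster thought that the methoxy and methyl groups should push electron density onto C8 and make it nucleophilic, but that reason is mistaken: a methoxy group donates toward the far carbon of the double bond, and C8 is nucleophilic because of the ketene oxygen. C6 should be the electrophilic site, and the chlorine should make it still more electron-poor. The forecaster therefore expected C8 to attack C6 first. That attack should build up negative charge on O5 and should turn C9 into a strongly electrophilic carbon. Closure of O5 onto C9 would then be the pairing of a charged oxygen with a cationic carbon, and it should meet almost no resistance once the first bond has progressed. The forecaster pictured a single saddle point with two distinct stages of bond formation. It concluded that C8-C6 would be partly formed at that saddle point, while C9-O5 would still be long. The forecaster inferred a central transition state from this. For the height, the forecaster argued that two cumulenes losing their linearity would cost energy, and that the strong pairing of the partners would lower that cost.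

The calculation now takes over. Energies are given in electronic energy at B3LYP-D3(BJ)/def2-SVP in the gas phase, unless something else is named, and a barrier is counted from the complex of the two partners. What there is to look at on the climb is the gap at C8-C6 and the gap at C9-O5. On the climb, 25% into the stretch of the path in which the bonds change, the electronic energy at B3LYP-D3(BJ)/def2-SVP in the gas phase stands at 14.4 kcal/mol above the complex of the two partners; C8-C6 is 2.11 Å long (bond order 0.28), C9-O5 is 2.53 Å long (0.06).

Where does the transition state lie? The transition state comes at 34% of the stretch of the path in which the bonds change. The calculation assigns this saddle point a 15.5 kcal/mol barrier in electronic energy above the complex of the two partners at B3LYP-D3(BJ)/def2-SVP in the gas phase. The same saddle point has a 17.1 kcal/mol barrier in electronic energy above the complex of the two partners at ωB97M-V/def2-TZVP//B3LYP-D3(BJ)/def2-SVP in the gas phase. As to the height, the blind forecast of 18.0 kcal/mol for the barrier in electronic energy above the complex of the two partners at B3LYP-D3(BJ)/def2-SVP in the gas phase came out 2.5 kcal/mol too high. Concerning its position, the blind forecast that the transition state would be central does not hold: judged by how far the bond changes have come, the transition state is early.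

Past the saddle point, the same two contacts remain the ones to watch. 50% into the stretch of the path in which the bonds change, the electronic energy at B3LYP-D3(BJ)/def2-SVP in the gas phase stands at 9.0 kcal/mol above the complex of the two partners; C8-C6 is 1.72 Å long (bond order 0.69), C9-O5 is 2.22 Å long (0.26). At 50% of that stretch the path is not yet at its end: the energy there lies 46.4 kcal/mol above the minimum at the product end of the path. The step has a reaction energy of -37.4 kcal/mol in electronic energy between the minima at the two ends of the path at B3LYP-D3(BJ)/def2-SVP in the gas phase.

Do C8-C6 and C9-O5 change together or one after the other? C8-C6 is further along than C9-O5 at the transition state. Over the stretch as a whole, C8-C6 reaches half of its change at 37% of the stretch of the path in which the bonds change, and C9-O5 reaches half of its change at 68% of that stretch. The blind forecast that C8-C6 would change before C9-O5 along the path holds: along the path C9-O5 lags behind C8-C6. For the form of the path as a whole, the forecast that the path would run in two stages does not hold: the path has a single stage.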